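Start with the groups on the reacting atoms in the reaction as drawn, `COC(=O)[N-:1][N+:5](C)=[CH2:9].CCOC[C:7]#[CH:6]>>CCOC[C:7]1=[CH:6][N:1](C(=O)OC)[N:5](C)[CH2:9]1`. N1 carries the ester group and the formal negative charge. N5, its neighbour, carries a methyl group and the formal positive charge, and its double bond runs to C9, a bare methylene end. On the other molecule, C6 is the terminal alkyne carbon with its one hydrogen, and C7 carries a methylene joined to the ether oxygen.

The step drawn here, read from left to right, is a 1,3-dipolar cycloaddition of an azomethine imine to an alkyne.

Partner A is `[CH2:9]=[N+:5](C)[N-:1]C(=O)OC`, which bears N1, N5 and C9, and partner B is `[CH:6]#[C:7]COCC`, which bears C6 and C7.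

Two bonds form, C9-C7 and N1-C6. C9-N5 drops to a single bond, and the triple bond C7-C6 ends as a double bond. The product is a five-membered ring.

From these structures, the forecaster reasoned that the ester group would make N1 the softer end of the molecule, with the larger frontier coefficient. It judged C9 to be the electrophilic end. The forecaster reasoned that C6 would carry the larger coefficient of the empty orbital and would be the open end of the alkyne. It expected N1 reaching for C6 to be the main interaction. It expected N1-C6 to be further along at the transition state, with C9-C7 trailing. That second bond would pair the electrophilic end with the substituted alkyne carbon. It guessed a length for each forming bond, with the carbon-nitrogen contact the shorter of the two. The forecaster reasoned that an alkyne with no electron-withdrawing group would be a sluggish partner. It expected bimolecular entropy to add to the electronic barrier, and it guessed a single figure for the free-energy barrier.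

Now the transition state. Charges are IAO charges and bond orders are Wiberg bond orders in the IAO basis, at B3LYP-D3(BJ)/def2-SVP. The optimised structure has C9-C7 at 2.30 Å and N1-C6 at 2.23 Å at the transition state. The forecast of 2.30 Å for C9-C7 came out exactly right, which counts as a hit. For the carbon-nitrogen contact, the forecast of 2.15 Å for N1-C6 came out 0.08 Å too short, which counts as a hit. The product end of the path, for scale, has a C9-C7 distance of 1.51 Å at the product end of the path and an N1-C6 distance of 1.40 Å.

How far have the new bonds come? The saddle point carries C9-C7 with a bond order of 0.27 at the transition state and N1-C6 with a bond order of 0.27. C9-C7 stands at 26% of its change in bond order, and N1-C6 stands at 24% of its change in bond order. On the balance between the two new bonds, the blind forecast that N1-C6 would be further along than C9-C7 at the transition state does not hold: at the transition state, C9-C7 and N1-C6 are about equally far along. The two old bonds stand at C9-N5 with a bond order of 1.44 at the transition state and C7-C6 with a bond order of 2.54. The two forming bonds have made 25% of their change in bond order on average, and this is an early transition state. Along the path the bonds change in one stage.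

Which partner gives electrons? Partner A has given up 0.04 e of charge at the transition state, and partner B has taken up 0.04 e of charge at the transition state.

Then come the energies. Unless the sentence names something else, read every energy as free energy (harmonic, 1 atm) at PBE0-D3(BJ)/def2-TZVP on geometries from B3LYP-D3(BJ)/def2-SVP in the gas phase and every barrier as measured from the separated molecules. What does it cost to bend each partner into shape? The electronic distortion energy of partner A at B3LYP-D3(BJ)/def2-SVP in the gas phase, 8.2 kcal/mol, and that of partner B, 7.4 kcal/mol, are about the same. Against that bending cost stands an electronic interaction energy of -16.5 kcal/mol between the two distorted partners at the transition state at B3LYP-D3(BJ)/def2-SVP in the gas phase.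

How high is the step? The calculation arrives at a barrier of 16.7 kcal/mol in free energy (harmonic, 1 atm) above the separated molecules at PBE0-D3(BJ)/def2-TZVP//B3LYP-D3(BJ)/def2-SVP in the gas phase. The blind forecast of 26.0 kcal/mol for the barrier in free energy (harmonic, 1 atm) above the separated molecules at PBE0-D3(BJ)/def2-TZVP//B3LYP-D3(BJ)/def2-SVP in the gas phase came out 9.3 kcal/mol too high.

Where does the step end? The product side comes with a reaction energy that comes to -54.2 kcal/mol in free energy (harmonic, 1 atm) between the separate, relaxed molecules of the two sides at PBE0-D3(BJ)/def2-TZVP//B3LYP-D3(BJ)/def2-SVP in the gas phase. For steps of this kind the more reliable ωB97M-V/def2-TZVP puts the reaction energy about 3 kcal/mol higher than PBE0-D3(BJ)/def2-TZVP does, which would make it about -51 kcal/mol in free energy for this step.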